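All right, let's start from the drawing, with the pencil and nothing else. Here is the molecule: `C[O:5][C:8]1(CC(C)C)[N:7]=[N:9]1`. Its ring has three atoms. They are C8 and two nitrogens, N7 and N9, and the drawing joins those two nitrogens to each other by a double bond. Now look at what hangs on C8 outside the ring. You see two groups: a methoxy group, tied on through O5, and an isobutyl group, tied on through its methylene end. N7 and N9 carry nothing beyond the ring bonds.

Here is the reaction as drawn: `CC(C)C[C@@:8]1([O:5]C)[N:7]=[N:9]1>>CC(C)C[C:8][O:5]C.[N:7]#[N:9]`. As drawn, from left to right, this step is a loss of dinitrogen from a diazirine to a carbene. Compare the two sides and you can name what must go: two bonds break, C8-N7 and C8-N9. Both start at C8, and both lie in the ring. On the right you find `C[O:5][C:8]CC(C)C`, where C8 carries just the two groups you met, the methoxy group and the isobutyl group. Next to it you find `[N:7]#[N:9]`, and you see that N7 and N9 are now drawn with a triple bond between them. So the drawing tells you what happens to the atoms; how much it costs, and where on the way the cost is paid, the drawing leaves open.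

Two conventions before we go on. Barriers are counted from the minimum at the reactant end of the path; unless something else is named they are given in electronic energy, in the gas phase, at B3LYP-D3(BJ)/def2-SVP. The bond orders are of Wiberg's kind, in the IAO basis.

How high is the climb from the ring compound? In the calculation it comes out as a barrier in electronic energy above the minimum at the reactant end of the path at B3LYP-D3(BJ)/def2-SVP in the gas phase that comes to 28.1 kcal/mol. Right beside it stands a barrier in electronic energy above the minimum at the reactant end of the path at ωB97M-V/def2-TZVP//B3LYP-D3(BJ)/def2-SVP in the gas phase that comes to 29.8 kcal/mol. Where does the transition state lie? The transition state comes at 28% of the stretch of the path in which the bonds change. How far have the two breaking bonds changed by then? The two breaking bonds have made 37% of their change in bond order at the transition state, on average: by that measure (under 40% early, over 60% late) it is early; where it lies on the way, in per cent of the stretch, is another measure. The path runs in one stage.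

Now put your finger on C8 and watch C8-N7 and C8-N9 along the computed path. 50% into the stretch of the path in which the bonds change, the electronic energy at B3LYP-D3(BJ)/def2-SVP in the gas phase stands at 21.2 kcal/mol above the minimum at the reactant end of the path; C8-N7 is 2.02 Å long (bond order 0.31), C8-N9 is 2.32 Å long (0.23). And what do C8-N7 and C8-N9 show deep into the stretch? 99% into that stretch the energy stands at 7.9 kcal/mol; C8-N7 is 2.59 Å long (bond order 0.06), C8-N9 is 2.80 Å long (0.04). The point at 99% of that stretch is not the path's end: its energy stands 6.3 kcal/mol above the minimum at the product end of the path. For the step as drawn, the calculation gives a 1.6 kcal/mol reaction energy in electronic energy between the minima at the two ends of the path at B3LYP-D3(BJ)/def2-SVP in the gas phase. This step's reaction energy is better taken from ωB97M-V/def2-TZVP, which on the same geometries gives -3.9 kcal/mol. In electronic energy the step is therefore downhill, not uphill.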